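`C[N:4]1[C:3](=[O:6])[C:1](=O)[C:7](F)=[C:9]1C(F)(F)F`

The reactant is a five-membered ring, and its reacting atoms can be read directly from the drawing. N4 bears a methyl group and is bonded to the carbonyl carbon C3, whose oxygen is O6. C3 is bonded to a second carbonyl carbon, C1. C1 is bonded to C7, which bears fluorine. C7 is double-bonded to C9, which bears the trifluoromethyl group and is also bonded to N4, closing the ring.

The step is drawn as `C[N:4]1[C:3](=[O:6])[C:1](=O)[C:7](F)=[C:9]1C(F)(F)F>>C/[N:4]=[C:9](\C(F)(F)F)[C:7](F)=[C:1]=O.[C-:3]#[O+:6]`.

The step drawn here, read from left to right, is a loss of carbon monoxide from a pyrrole-2,3-dione to an imidoylketene.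

In the drawing, N4-C3 and C3-C1 break, C3-O6 rises to a triple bond, and C3 leaves with O6 as carbon monoxide. The ring is thereby opened. In the remaining chain, N4-C9 rises to a double bond, C7-C9 drops to a single bond, and C1-C7 rises to a double bond. N4 keeps its methyl group, C7 its fluorine, C9 its trifluoromethyl group, and C1 its oxygen.

Two questions remain open from the structures alone. How high is the saddle point between these two ends, and how does the quoted height vary with the kind of energy? A third concerns the end of the step: how far do the products lie from the ring?

One saddle point is at issue in the barriers below, and each of them is a different way of quoting its height. Unless the sentence names something else, read every energy as electronic energy at ωB97M-V/def2-TZVP on geometries from B3LYP-D3(BJ)/def2-SVP in the gas phase and every barrier as measured from the reactant at its lowest located minimum.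

For the bare electronic energy, the calculation arrives at a barrier that comes to 48.4 kcal/mol above the reactant at its lowest located minimum, in electronic energy at ωB97M-V/def2-TZVP//B3LYP-D3(BJ)/def2-SVP in the gas phase. With zero-point energy included, the step shows a barrier that comes to 44.6 kcal/mol above the reactant at its lowest located minimum, in electronic energy with zero-point energy at ωB97M-V/def2-TZVP//B3LYP-D3(BJ)/def2-SVP in the gas phase. Enthalpy is the next kind of energy, and here the computed step has a barrier that comes to 45.5 kcal/mol above the reactant at its lowest located minimum, in enthalpy at ωB97M-V/def2-TZVP//B3LYP-D3(BJ)/def2-SVP in the gas phase. Harmonic free energy comes next, with a barrier that comes to 42.8 kcal/mol above the reactant at its lowest located minimum, in free energy (harmonic, 1 atm) at ωB97M-V/def2-TZVP//B3LYP-D3(BJ)/def2-SVP in the gas phase.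

The treatment of low modes after Grimme places the entropy of each vibration between that of a harmonic oscillator and that of a free rotor, closer to the rotor the softer the vibration, while zero-point energy and enthalpy stay harmonic. Under this treatment the saddle point stands at a barrier that comes to 43.5 kcal/mol above the reactant at its lowest located minimum, in free energy (low modes after Grimme, 1 atm) at ωB97M-V/def2-TZVP//B3LYP-D3(BJ)/def2-SVP in the gas phase.

The standard state is the last choice to vary. For the low-mode treatment, the molar standard state gives a barrier that comes to 43.5 kcal/mol above the reactant at its lowest located minimum, in free energy (low modes after Grimme, 1 M) at ωB97M-V/def2-TZVP//B3LYP-D3(BJ)/def2-SVP in the gas phase. For the harmonic treatment, it gives a barrier that comes to 42.8 kcal/mol above the reactant at its lowest located minimum, in free energy (harmonic, 1 M) at ωB97M-V/def2-TZVP//B3LYP-D3(BJ)/def2-SVP in the gas phase.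

The step leads from the ring to the open chain and carbon monoxide. The step carries a reaction energy that comes to 36.3 kcal/mol between the minima at the two ends of the path, in electronic energy at ωB97M-V/def2-TZVP//B3LYP-D3(BJ)/def2-SVP in the gas phase. The geometry method records a reaction energy that comes to 44.8 kcal/mol between the minima at the two ends of the path, in electronic energy at B3LYP-D3(BJ)/def2-SVP in the gas phase.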